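`C/[CH:6]=[N+:1](/C)[O-:8].CO[C:5](C)=[CH2:3]>>CO[C@@:5]1(C)[C@H:6](C)[N:1](C)[O:8][CH2:3]1`

`C/[CH:6]=[N+:1](/C)[O-:8].C[C:5](CO)=[CH2:3]>>C[C@H:6]1[N:1](C)[O:8][CH2:3][C@:5]1(C)CO`

One class holds both reactions shown: taken from left to right as drawn, either one is a 1,3-dipolar cycloaddition of a nitrone to an alkene.

Both reactions start from one and the same nitrone on the left-hand side: C6 carries a methyl group and a hydrogen and is double-bonded to N1, which carries a methyl group and O8, with a positive formal charge on N1 and a negative one on O8. Its partner on the left-hand side is an alkene with a methylene end, C3, double-bonded to C5, and C5 carries a methyl group. The right-hand side of each reaction is one neutral molecule, a five-membered ring of C5, C6, N1, O8 and C3. That molecule has two bonds that the left-hand side lacks: C6-C5 and O8-C3. C6-N1 drops to a single bond, and C5-C3 drops to a single bond; no bond is gone altogether. The one change lies in the other substituent on C5. In the methoxy member this is a methoxy group, its oxygen bonded directly to C5. In the hydroxymethyl member it is a hydroxymethyl group, its carbon bonded directly to C5 and its hydroxyl oxygen two bonds from C5. On both sides of each reaction, the group stands on C5, an atom whose bonds change.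

Lower means more negative or less positive, and a lower member is named only where the two differ by more than 1.0 kcal/mol; what is compared throughout is the electronic reaction energy in the gas phase; structures are not part of the comparison: reactants and products are those optimised at B3LYP-D3(BJ)/def2-SVP for both levels; either member's reaction energy is a difference between the separate, relaxed molecules of the two sides: right-hand side less left-hand side.

The methoxy member has a reaction energy of -20.2 kcal/mol at B3LYP-D3(BJ)/def2-SVP, the hydroxymethyl member one of -26.9 kcal/mol; the two differ by 6.7 kcal/mol, with the hydroxymethyl member the lower.

At ωB97M-V/def2-TZVP the methoxy member shows a reaction energy of -24.0 kcal/mol, the hydroxymethyl member one of -30.6 kcal/mol: a difference of 6.6 kcal/mol, and the hydroxymethyl member lies lower.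

Run the hydroxymethyl member's reaction forwards and the methoxy member's backwards, on paper: the energy of that exchange is the hydroxymethyl member's reaction energy less the methoxy member's.

On going from B3LYP-D3(BJ)/def2-SVP to ωB97M-V/def2-TZVP the reaction energy of the methoxy member shifts by -3.8 kcal/mol, the one of the hydroxymethyl member by -3.7 kcal/mol; the difference between the two changes by 0.1 kcal/mol, from -6.7 kcal/mol to -6.6 kcal/mol.

The count for this class covers 534 pairs built from 643 reactions: this change of level shifts a reaction energy by 3.7 kcal/mol and the difference within a pair by 0.8 kcal/mol, median sizes; in eight pairs out of ten the difference changes by at most 1.6 kcal/mol; a lower member can be named at B3LYP-D3(BJ)/def2-SVP in 385 pairs: at ωB97M-V/def2-TZVP the same member is lower in 341, the other in 1, and the call is too close in 43; this pair is one of the pairs counted for the class.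

Given a further pair from this class, take the difference at ωB97M-V/def2-TZVP to be its value at B3LYP-D3(BJ)/def2-SVP: within 1.6 kcal/mol of that value eight times out of ten; the lower member stays the lower in 341 of 385 pairs that can be ranked; one reaction energy alone shifts by 3.7 kcal/mol in the median, at least double the 0.8 kcal/mol of a difference; whether either level is right in itself, these counts do not say.

Held against that rule, this pair's difference changes by 0.1 kcal/mol, within the rule's 1.6 kcal/mol; the ranking is the same both times: the hydroxymethyl member lies lower at B3LYP-D3(BJ)/def2-SVP and at ωB97M-V/def2-TZVP.

How often such an estimate holds was counted on some computed cases of the class; for further cases it may hold less often.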